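`O=[C:1]1[CH2:2][CH:5]=[C:3](c2ccncc2)[CH2:8][O:4]1`

One position varies in this series: the group on C3. Twelve groups are tried there: 4-pyridyl, acetyl(methyl)amino, trifluoromethyl, 4-cyanophenyl, tert-butyl, methoxy, trimethylsilyl, 4-chlorophenyl, fluoro, 4-methoxyphenyl, 4-acetylphenyl and 4-fluorophenyl. The rest of the molecule stays the same each time, as in the 4-pyridyl member `O=[C:1]1[CH2:2][CH:5]=[C:3](c2ccncc2)[CH2:8][O:4]1`.

What do all twelve share? The drawn reactant has a ring of six atoms: C1, C2, C5, C3, C8 and O4. C1 is the carbon of the ester group, and the ring double bond joins C5 and C3. Written for the 4-pyridyl member, the reaction is `O=[C:1]1[CH2:2][CH:5]=[C:3](c2ccncc2)[CH2:8][O:4]1>>O=[C:1]=[O:4].c1cc([C:3]([CH:5]=[CH2:2])=[CH2:8])ccn1`.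

Which bonds change? C2-C1 breaks and C8-O4 breaks, and those two are the only bonds that are lost. O4-C1 rises to a double bond, and carbon dioxide leaves the ring. C2-C5 and C3-C8 each rise to a double bond, while C5-C3 drops to a single bond. The other fragment is a diene that carries the group from C3. Every one of the six ring bonds changes, and no new bond joins atoms that were apart.

Where does the varied group sit relative to those bonds? It sits on a reacting atom. C3 belongs to the ring double bond and is bonded to C8, one of the carbons that gives up a ring bond. C2, another such carbon, stands two bonds from C3 by way of C5, and C1 stands three bonds from C3 along either side of the ring.

How do the members sort as drawn? Six put a ring on C3. Five of these are phenyl rings with a group opposite the point of attachment, and the 4-pyridyl ring has a nitrogen atom in that place. Three join C3 directly to an atom that bears lone pairs: nitrogen in acetyl(methyl)amino, oxygen in methoxy, and fluorine in fluoro. The last three have a chain-type group: tert-butyl and trifluoromethyl are joined through a saturated carbon, and trimethylsilyl through silicon.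

How high is the climb in each member? The level is ωB97M-V/def2-TZVP//B3LYP-D3(BJ)/def2-SVP in the gas phase and the energies are given in electronic energy, unless something else is named; a barrier is counted from the reactant at its lowest located minimum. Begin with a ring group beside the nitrogen group: the barrier in electronic energy above the reactant at its lowest located minimum at ωB97M-V/def2-TZVP//B3LYP-D3(BJ)/def2-SVP in the gas phase for the acetyl(methyl)amino member, 48.1 kcal/mol, is higher than that for the 4-pyridyl member, 46.1 kcal/mol. A carbon group beside a phenyl ring comes next: the barrier in electronic energy above the reactant at its lowest located minimum at ωB97M-V/def2-TZVP//B3LYP-D3(BJ)/def2-SVP in the gas phase for the trifluoromethyl member, 46.9 kcal/mol, and that for the 4-cyanophenyl member, 46.3 kcal/mol, are about the same. The silicon group goes beside the 4-chlorophenyl ring: the barrier in electronic energy above the reactant at its lowest located minimum at ωB97M-V/def2-TZVP//B3LYP-D3(BJ)/def2-SVP in the gas phase for the trimethylsilyl member, 45.8 kcal/mol, and that for the 4-chlorophenyl member, 46.2 kcal/mol, are about the same. Fluorine on C3 meets a 4-methoxyphenyl ring: the barrier in electronic energy above the reactant at its lowest located minimum at ωB97M-V/def2-TZVP//B3LYP-D3(BJ)/def2-SVP in the gas phase for the 4-methoxyphenyl member, 46.2 kcal/mol, is lower than that for the fluoro member, 48.3 kcal/mol. Two other phenyl rings stand side by side: the barrier in electronic energy above the reactant at its lowest located minimum at ωB97M-V/def2-TZVP//B3LYP-D3(BJ)/def2-SVP in the gas phase for the 4-acetylphenyl member, 46.0 kcal/mol, and that for the 4-fluorophenyl member, 46.1 kcal/mol, are about the same. For the oxygen group on C3, the highest barrier in electronic energy above the reactant at its lowest located minimum at ωB97M-V/def2-TZVP//B3LYP-D3(BJ)/def2-SVP in the gas phase in the series is 50.8 kcal/mol, for the methoxy member. The tert-butyl group brings a 46.9 kcal/mol barrier in electronic energy above the reactant at its lowest located minimum at ωB97M-V/def2-TZVP//B3LYP-D3(BJ)/def2-SVP in the gas phase for the tert-butyl member. The twelve values cover a range of 5.0 kcal/mol between the lowest and the highest value of the barrier in electronic energy above the reactant at its lowest located minimum at ωB97M-V/def2-TZVP//B3LYP-D3(BJ)/def2-SVP in the gas phase in the series.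

The next questions concern the transition state itself. The charges are IAO charges and the bond orders are of Wiberg's kind, in the IAO basis, at B3LYP-D3(BJ)/def2-SVP. Where on the way from reactant to products does it stand? The transition state is central in all twelve members. And which of the two breaking bonds has come further? At the transition state of the methoxy member, C8-O4 is further along than C2-C1, and at the transition state of the trifluoromethyl member, C2-C1 is less advanced than C8-O4.

What else changes from member to member along with the barrier? One candidate is the distance between C2 and C1 at the transition state. For the three groups joined to C3 through nitrogen, oxygen or fluorine, the optimised structures have C2-C1 at 1.79 Å at the transition state of the acetyl(methyl)amino member, C2-C1 at 1.73 Å at the transition state of the methoxy member and C2-C1 at 1.76 Å at the transition state of the fluoro member. The two groups joined through saturated carbon and the silicon group come with C2-C1 at 1.83 Å at the transition state of the trifluoromethyl member, C2-C1 at 1.77 Å at the transition state of the tert-butyl member and C2-C1 at 1.80 Å at the transition state of the trimethylsilyl member. Three of the ring groups bring C2-C1 at 1.82 Å at the transition state of the 4-pyridyl member, C2-C1 at 1.81 Å at the transition state of the 4-acetylphenyl member and C2-C1 at 1.80 Å at the transition state of the 4-cyanophenyl member. The other three ring groups bring C2-C1 at 1.79 Å at the transition state of the 4-fluorophenyl member, C2-C1 at 1.80 Å at the transition state of the 4-chlorophenyl member and C2-C1 at 1.79 Å at the transition state of the 4-methoxyphenyl member. Does this distance go along with the barrier here?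

Among the twelve members, in every pair that differs in both, the lower barrier in electronic energy above the reactant at its lowest located minimum at ωB97M-V/def2-TZVP//B3LYP-D3(BJ)/def2-SVP in the gas phase goes with the longer C2-C1 distance at the transition state; in fourteen further pairs the barrier differs though that distance does not.

C8 is the ring carbon bonded to O4 in the reactant, and its charge at the transition state comes next. With the nitrogen, oxygen and fluorine groups on C3, the calculation finds a charge of -0.11 e on C8 at the transition state of the acetyl(methyl)amino member, a charge of -0.16 e on C8 at the transition state of the methoxy member and a charge of -0.14 e on C8 at the transition state of the fluoro member. With the carbon and silicon groups, the computed structures show a charge of -0.08 e on C8 at the transition state of the trifluoromethyl member, a charge of -0.10 e on C8 at the transition state of the tert-butyl member and a charge of -0.08 e on C8 at the transition state of the trimethylsilyl member. Among the ring groups, the saddle points have a charge of -0.09 e on C8 at the transition state of the 4-pyridyl member, a charge of -0.09 e on C8 at the transition state of the 4-acetylphenyl member and a charge of -0.09 e on C8 at the transition state of the 4-chlorophenyl member. The other three ring groups carry a charge of -0.10 e on C8 at the transition state of the 4-cyanophenyl member, a charge of -0.10 e on C8 at the transition state of the 4-fluorophenyl member and a charge of -0.10 e on C8 at the transition state of the 4-methoxyphenyl member. Does this charge go along with the barrier here?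

Among the twelve members, in every pair that differs in both, the lower barrier in electronic energy above the reactant at its lowest located minimum at ωB97M-V/def2-TZVP//B3LYP-D3(BJ)/def2-SVP in the gas phase goes with the less negative charge on C8 at the transition state; in ten further pairs the barrier differs though that charge does not.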